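`CC(C)(OC(F)(F)F)[C:4]#[CH:6].Cl[B:5](Cl)[Cl:7]`

Start at the reacting atoms. C4 is the inner alkyne carbon, and its neighbour outside the triple bond is a carbon with two methyl groups and a trifluoromethoxy group on it. C6 is the end of the alkyne and has one hydrogen. B5 has three chlorines, and the one that reacts is labelled Cl7.

The step as drawn: `CC(C)(OC(F)(F)F)[C:4]#[CH:6].Cl[B:5](Cl)[Cl:7]>>CC(C)(OC(F)(F)F)/[C:4](=[CH:6]/[Cl:7])[B:5](Cl)Cl`. As drawn, from left to right, this step is a haloboration of an alkyne, boron and the halogen adding to one side over four centres.

On the reactant side stand two molecules: `[CH:6]#[C:4]C(C)(C)OC(F)(F)F`, a terminal alkyne, and `Cl[B:5](Cl)[Cl:7]`, boron trichloride. On the product side stands one molecule, `CC(C)(OC(F)(F)F)/[C:4](=[CH:6]/[Cl:7])[B:5](Cl)Cl`, a chloroalkene that carries a dichloroboryl group. Two bonds are new on the product side, C4-B5 and C6-Cl7. One bond is gone, B5-Cl7: Cl7 passes from boron to C6. C4-C6 is drawn triple on the reactant side and double on the product side. In the product, C4 carries B5 and the carbon with the methyl groups, and C6 carries Cl7 and its hydrogen. Across the C4-C6 double bond, B5 and Cl7 are drawn cis to each other. The three partners of B5 in the product are C4 and two chlorines.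

Only the level of the energy changes: the geometries are those of B3LYP-D3(BJ)/def2-SVP; each reaction energy is taken between the separate, relaxed molecules of the two sides; all energies are electronic energies in the gas phase. This step's reaction energy reads -16.3 kcal/mol at M06-2X/def2-TZVP and -17.6 kcal/mol at ωB97M-V/def2-TZVP; the shift is -1.3 kcal/mol. Among the 62 steps counted for this class, shifts run from -1.7 kcal/mol to -0.5 kcal/mol in eight cases of ten, with a median of -1.2 kcal/mol; this step is among those counted and lies inside that span. On a further step of the class, the class's rule gives its reaction energy at ωB97M-V/def2-TZVP as the one at M06-2X/def2-TZVP less 1.2 kcal/mol, usually to within 0.7 kcal/mol, as far as that span reaches from the median; the margin is on the shift between the two levels alone, not on how accurate either level is. Worked on this step, -16.3 kcal/mol less 1.2 kcal/mol makes -17.5 kcal/mol, against -17.6 kcal/mol at ωB97M-V/def2-TZVP; 0.1 kcal/mol apart, inside the margin.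

How often such an estimate holds was counted on some computed cases of the class; for further cases it may hold less often.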